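`[n:1]1([CH3:6])nc[cH:3][c:4]1-[c:8]1[cH:2]cc(c[c:10]1[CH3:7])Oc1nccc2c1cco2`

I see a benzene ring and a pyrazole ring, joined by the single bond C8-C4. Opposite C8, the benzene ring carries an ether oxygen. That oxygen leads to a furan ring fused onto a pyridine ring. I draw it out.

`[n:1]1([CH3:6])nc[cH:3][c:4]1-[c:8]1[cH:2]cc(c[c:10]1[CH3:7])Oc1nccc2c1cco2`

The moving part is C8-C4. The step is a turn around the bond linking two aromatic rings, by way of the flat form. Next to the axis, N1 bears a methyl group, C3 bears a hydrogen, C10 bears a methyl group and C2 bears a hydrogen. Going through the plane brings C10 past C3 and C2 past N1. A neural network potential named OrbMol v2 supplied both energies and geometries.

The forecaster reasoned that the two methyl groups flanking the bond forced a clear twist at the start, each pressing on the edge of the opposite ring. It placed the minimum well out of plane, a little short of perpendicular, as some conjugation survived and the pyrazole ring splayed its substituents outward. It judged the flat form named here the milder one, with the two methyl groups on opposite sides, each meeting only a hydrogen. The forecaster then counted two contacts of methyl against hydrogen in that form and summed a cost for each. It allowed relief from the wide exterior angles of the pyrazole ring, from stretching of the central bond and from slight bending of the rings. Regained conjugation, it thought, offset a little of the remaining strain. The distant ether and the furopyridine part, it decided, had almost no effect.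

Now I open the calculation. The potential approximates ωB97M-V in def2-TZVPD. I start with the geometry. In the form it leaves the angle between the two ring planes is about 75°, at the transition state 0°, in the form it reaches about 65°. For the twist at the start the guess stood at 62°, about 13° too narrow. In the form it leaves C8-C4 is 1.48 Å, at the saddle point 1.49 Å, in the form it reaches 1.48 Å. In the form it leaves the angle C8-C4-C3 is 131°, at the saddle point 130°, in the form it reaches 131°. The torsion C10-C8-C4-N1 measures 180° in the transition structure. Now I check the contacts. Where C10 passes C3, H7···H3 closes to 2.04 Å at the transition state. Where C2 passes N1, the nearest approach is H2···H6 at 2.01 Å. I turn to the energy. Gas-phase electronic energy is meant, measured from the first minimum. I find a saddle point 7.9 kcal/mol above the start. A single starting conformer stands behind the barrier. For the barrier the guess came to 7.5 kcal/mol, 0.4 kcal/mol too low. The end lies at 0.2 kcal/mol against the start, which counts as level. Only this passage was computed, not the one that brings C10 past N1.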